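`CC[N+:7](=[CH2:2])[O-:6].C[C:9](C(F)(F)F)=[CH2:3]`

Five atoms form the ring I have to follow: C2, N7, O6, C3 and C9. The reaction as drawn is `CC[N+:7](=[CH2:2])[O-:6].C[C:9](C(F)(F)F)=[CH2:3]>>CC[N:7]1[CH2:2][C@:9](C)(C(F)(F)F)[CH2:3][O:6]1`. As drawn, from left to right, this step is a 1,3-dipolar cycloaddition of a nitrone to an alkene.

I start on the left. One partner is `CC[N+:7](=[CH2:2])[O-:6]`. N7 carries an ethyl group and a formal positive charge. It is double bonded to C2, a methylene end. O6 sits on N7 and carries the formal negative charge. The other partner is `C[C:9](C(F)(F)F)=[CH2:3]`. C9 bears a methyl group and a trifluoromethyl group. C9 is double bonded to C3, the other methylene end.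

Now the right side. The product is `CC[N:7]1[CH2:2][C@:9](C)(C(F)(F)F)[CH2:3][O:6]1`. I walk round its ring: N7 to C2, C2 to C9, C9 to C3, C3 to O6, O6 back to N7. That ring has five members. The ethyl group stays on N7. C9 holds the methyl group and the trifluoromethyl group.

I list the changes. Two bonds form: C2-C9 and O6-C3. C2-N7 drops to a single bond. C9-C3 drops to a single bond. N7-O6 is a single bond on both sides as drawn. The path I follow is the endo one, with the methyl group as the reference group.

That is all the drawing gives me. I need numbers now, and I fix their meaning once. What follows is electronic energy at B3LYP-D3(BJ)/def2-SVP in the gas phase, with each barrier counted from the complex of the two partners, wherever nothing else is named. The bond orders are of Wiberg's kind, in the IAO basis.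

I start with the distance between C2 and C9, then take the one between O6 and C3. 4% into the stretch of the path in which the bonds change, the electronic energy at B3LYP-D3(BJ)/def2-SVP in the gas phase stands at 4.4 kcal/mol above the complex of the two partners; C2-C9 is 2.74 Å long (bond order 0.06), O6-C3 is 2.46 Å long (0.09).

Where does the transition state lie? The transition state lies at 51% of the stretch of the path in which the bonds change.

How high is that saddle point? The calculation gives a barrier of 13.3 kcal/mol at B3LYP-D3(BJ)/def2-SVP in the gas phase, in electronic energy, above the complex of the two partners. Beside it stands a barrier of 16.6 kcal/mol at ωB97M-V/def2-TZVP//B3LYP-D3(BJ)/def2-SVP in the gas phase, in electronic energy, above the complex of the two partners.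

How far have the bond changes come at that saddle point? Judged by how far the bond changes have come, the transition state is early. Along the path the bonds change in one stage.

I go on along the path and look at C2-C9 and O6-C3 once more. 73% into the stretch of the path in which the bonds change, the electronic energy at B3LYP-D3(BJ)/def2-SVP in the gas phase stands at 6.1 kcal/mol above the complex of the two partners; C2-C9 is 1.92 Å long (bond order 0.69), O6-C3 is 1.81 Å long (0.69). At 73% of that stretch the path is not yet at its end: the energy there lies 29.3 kcal/mol above the minimum at the product end of the path. The step has a reaction energy of -23.2 kcal/mol at B3LYP-D3(BJ)/def2-SVP in the gas phase, in electronic energy, between the minima at the two ends of the path.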